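Start with the drawing: the reactant `N#C[C@H:3]1[C:1](=O)[CH:5]=[C:8]1c1ccoc1` is a four-membered ring carrying a ketone carbonyl, a cyano group and a furan ring. Going round the labels, C1 bears the carbonyl oxygen, C3 bears the cyano group and one hydrogen, C8 bears the furan ring, and C5 bears one hydrogen. C5 and C8 share the ring double bond, C1 is joined to C3 and C5, and C3 is joined to C8. The furan ring is attached through a ring carbon that has no bond to the furan oxygen. C3 is the one stereocentre, and the two drawings are mirror images at that atom: `N#C[C@H:3]1[C:1](=O)[CH:5]=[C:8]1c1ccoc1` and `N#C[C@@H:3]1[C:1](=O)[CH:5]=[C:8]1c1ccoc1`. The hand drawn is arbitrary, as either enantiomer can take either of the paths below.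

The list of changing bonds is the same on both paths. C1-C3 breaks. C1-C5 rises to a double bond, C8-C3 rises to a double bond, and C5-C8 drops to a single bond. That opens the ring to a chain: C5 and C1 end up as the ketene end, with the oxygen on C1, and C3 and C8 end up as a new alkene. The cyano group stays on C3 and the furan ring stays on C8.

The fork lies in the geometry of that alkene. The E-alkene path goes `N#C[C@H:3]1[C:1](=O)[CH:5]=[C:8]1c1ccoc1>>N#C/[CH:3]=[C:8](/c1ccoc1)[CH:5]=[C:1]=O`, with the cyano group on C3 cis to C5 and trans to the furan ring. The Z-alkene path goes `N#C[C@@H:3]1[C:1](=O)[CH:5]=[C:8]1c1ccoc1>>N#C/[CH:3]=[C:8](\c1ccoc1)[CH:5]=[C:1]=O`, with the cyano group on C3 cis to the furan ring and trans to C5. Which of the two has the lower barrier, and by how much?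

The forecaster reasoned that C3 would turn one way or the other as C1-C3 breaks. The forecaster pictured the cyano group turning inward on the E-alkene path and outward on the Z-alkene path. Inward rotation should let the empty pi orbital of the cyano group overlap with the breaking bond. The forecaster argued that a linear group would pay very little for turning inward. Outward rotation should send the cyano group toward the furan ring and should give up that overlap. The forecaster expected that the E-alkene path would have the lower barrier, and that the preference would be real but not large.

For the energies from here on, barriers are counted from the minimum at the reactant end of the path; unless something else is named they are given in electronic energy, in the gas phase, at ωB97M-V/def2-TZVP//B3LYP-D3(BJ)/def2-SVP. The blind forecast that the E-alkene path would have the lower barrier does not hold: the barrier in electronic energy above the minimum at the reactant end of the path at ωB97M-V/def2-TZVP//B3LYP-D3(BJ)/def2-SVP in the gas phase on the E-alkene path, 24.1 kcal/mol, is higher than that on the Z-alkene path, 21.1 kcal/mol. On the size of the gap, the blind forecast of 2.0 kcal/mol for the gap by which the E-alkene path would lie below the other, both barriers taken in electronic energy above the minimum at the reactant end of the path at ωB97M-V/def2-TZVP//B3LYP-D3(BJ)/def2-SVP in the gas phase, came out 5.0 kcal/mol too large.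

Written as a plain difference, the barrier in electronic energy above the minimum at the reactant end of the path at ωB97M-V/def2-TZVP//B3LYP-D3(BJ)/def2-SVP in the gas phase of the E-alkene path lies 3.0 kcal/mol above that of the Z-alkene path. The Z-alkene path is favoured over the E-alkene path, of the paths computed.

The same two saddle points have a second pair of heights. One of the pair is a barrier of 21.3 kcal/mol in electronic energy above the minimum at the reactant end of the path at B3LYP-D3(BJ)/def2-SVP in the gas phase on the E-alkene path. The other is a barrier of 17.2 kcal/mol in electronic energy above the minimum at the reactant end of the path at B3LYP-D3(BJ)/def2-SVP in the gas phase on the Z-alkene path.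

Now the other end of each path, the opened chain. The reaction energy in electronic energy between the minima at the two ends of the path at ωB97M-V/def2-TZVP//B3LYP-D3(BJ)/def2-SVP in the gas phase on the Z-alkene path, -1.7 kcal/mol, and that on the E-alkene path, -2.2 kcal/mol, are about the same.

Back to the saddle points themselves. For what comes next, by bond order is meant the Wiberg bond order in the IAO basis, by charge the IAO charge, at B3LYP-D3(BJ)/def2-SVP. How far has C1-C3 gone at each saddle point, and what charges do C1 and C3 carry there? The two paths are about the same in the share of its change in bond order that C1-C3 has made, the charge on C1 and the charge on C3, all at the transition state.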